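Both sides of the step keep the same frame: the indole bonded through its benzene ring to a pyridine, the methyl and isopropyl groups on the ring ligand of ruthenium, and the sulfonylated diamine chelate. The partners are an indolylpyridine aldehyde and a ruthenium hydride amine complex: `c1cc2cc(-c3ccc([CH:1]=[O:5])cn3)ccc2[nH]1.[RuH:6]<-1<-2<-3<-4<-5<-6([N](CC[NH2:4]6)S(c6ccc(C)cc6)(=O)=O)<-[cH]6[c]1(C(C)C)[cH]2[cH]3[c]4(C)[cH]65>>c1cc2cc(-c3ccc([CH2:1][OH:5])cn3)ccc2[nH]1.[Ru:6]<-1<-2<-3<-4<-56([NH:4]CC[N]6S(c6ccc(cc6)C)(=O)=O)<-[cH]6[cH]5[c]4([cH]3[cH]2[c]16C)C(C)C`. The step is the reduction of a carbonyl group by a ruthenium hydride and the amine bound beside it. The ligands of Ru6 at the start include cymene and a tosylated ethylenediamine. The ring ligand holds Ru6 through all its ring carbons, the diamine forms a chelate ring with Ru6 through N4 and its sulfonylated nitrogen, and H6 sits directly on Ru6 while H4 sits on N4. On the other partner, C1 bears O5 and the pyridine ring. In the drawing C1-H6 and O5-H4 form while Ru6-H6 and N4-H4 break. The source of the structures and energies is OrbMol v2, a neural network potential.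

The drawing leaves several matters open. Do the aldehyde and the complex sit apart or as one unit at the ends of the step? On which side of the carbonyl does the pyridine ring lie relative to the ring ligand? How far has each moving hydrogen travelled at the transition state? Does anything lie between the start and the alcohol?

Take the reactant form first. At the start and at the end the two molecules lie together as one complex. The aromatic ring on C1 points away from the ring ligand of Ru6, and the opposite arrangement was not computed. No bond lengths are given for the start and the end, as too few were checked.

Now the middle point, where all the moving atoms are caught in passage. The hydride still bridges metal and carbon at the saddle point, nearer to carbon, while the proton is on the move. C1-H6 is 1.21 Å at the saddle point, and at the saddle point Ru6-H6 measures 1.91 Å. O5-H4 is 1.31 Å in the transition state, and N4-H4 is 1.18 Å at the saddle. The heavy atoms around the moving hydrogens complete the picture. At the saddle point O5-C1 is 1.33 Å, and Ru6-N4 is 2.09 Å in the transition structure. The hydrogens travel along these lines. The angle Ru6-H6-C1 measures 146° in the transition structure, and the angle N4-H4-O5 is 165° at the saddle.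

The product form is a pyridyl methanol, with C1 now a methylene carbon bonded to O5 and the pyridine ring, beside a ruthenium amide in which N4 stays on Ru6 and keeps one hydrogen. The path runs through to the alcohol, and it is less sure that no ion pair, with the hydride alone moved, lies on the way behind a saddle point of its own.

OrbMol v2 was fitted to ωB97M-V/def2-TZVPD; a small network taught at this level on like steps corrected its electronic energies. The three points can now be placed on one scale. Barriers are counted from the starting form, in gas-phase electronic energy. This step has an activation barrier of 14.1 kcal/mol. Only one starting arrangement and conformer of the partners was followed. The end lies 2.2 kcal/mol above the start. Electronic energies include no zero-point energy, and a hydrogen moves in this step. The remaining steps of the cycle were left out.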